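Two bonds have to be made in `CC(=O)[N-:9]/[N+:2](C)=[N:7]/C.COC[CH:4]=[CH2:1]>>COC[C@H:4]1[N:7](C)[N:2](C)[N:9](C(C)=O)[CH2:1]1`: N7-C4 and N9-C1. As drawn, from left to right, this step is a 1,3-dipolar cycloaddition of an azimine to an alkene. The azimine is an open chain of three nitrogen atoms, with N2 in the middle and N9 and N7 at its ends. N9 bears an acetyl group and the formal negative charge. N2 bears a methyl group and the formal positive charge, and a double bond joins it to N7, which carries a methyl group of its own. The alkene is a terminal one, with a double bond between C4 and C1. C1 is a methylene end, and it is the carbon that takes N9. C4 bears one hydrogen and the methoxymethyl group, and it is the carbon that takes N7. N7-N2 drops to a single bond, and C4-C1 drops to a single bond. The transition state has the endo shape, the reference group being methoxymethyl. The product contains a new saturated five-membered ring of three adjacent nitrogen atoms and two carbon atoms. It carries no formal charges, each nitrogen now has three single bonds, and C4 is a stereocentre. The two barriers told here count from the separated molecules; in this class two molecules meet at the saddle point; all at B3LYP-D3(BJ)/def2-SVP, geometries and harmonic frequencies too, as ideal gases at 298.15 K and 1 atm each. From electronic to Gibbs free energy a barrier adds three changes: zero-point energy, thermal enthalpy, and entropy times minus the temperature. A correction of +16.2 kcal/mol leads from this step's barrier of 3.4 kcal/mol in electronic energy to 19.6 kcal/mol in free energy. At the saddle point the two partners travel and tumble as one body; the free motion that is lost shows in the entropy term, +15.0 kcal/mol by itself. 198 of this class's steps give a median correction of +15.4 kcal/mol; their middle four fifths span +14.1 kcal/mol to +16.4 kcal/mol; the step told here lies inside that range. On a further step of the class add 15.4 kcal/mol to the electronic barrier and keep a margin of 1.3 kcal/mol: that held in at least four of five counted steps. On this step the rule predicts 18.8 kcal/mol, the calculation finds 19.6 kcal/mol, 0.8 kcal/mol away, inside the margin. With the geometries unchanged, a better level, ωB97M-V/def2-TZVP, gives this step an electronic barrier of 12.1 kcal/mol.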